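Only the drawn structures were open to the forecaster, along with the list of bonds that change, the level and the medium; no computed number was. The reaction as drawn is `C=[C:6]=[C:8](C)[C:7](=O)[CH2:2]O>>C=[C:6]([C:8](C)=[C:7]=O)[CH2:2]O`. On the left, C2 is a methylene carbon that bears a hydroxyl group and is bonded to the carbonyl carbon C7. C7 is bonded to C8, an allene carbon that carries a methyl group, and C6 is the central carbon of the allene. On the right, C2 is bonded to C6, and C7 sits between C8 and the oxygen as a ketene carbon. C2-C7 breaks and C2-C6 forms. C7-C8 rises to a double bond and C8-C6 drops to a single bond. C8 is bonded to both C6 and C7 on both sides of the arrow, and the reacting atoms C2, C6, C7 and C8 form a ring of four atoms at the transition state.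

The forecaster pictured a thermal shift of the hydroxymethyl group across C8. The forecaster reasoned that a suprafacial shift of this sort would be orbitally unfavourable in its simplest form. It argued that a saturated methylene would offer no allylic or aryl relay to lower the cost. Some relief should come from the carbonyl oxygen, which might accept electron density as C7 gives up its substituent. The hydroxyl lone pair on C2 and the allene terminus might also ease partial positive character on the migrating carbon. These effects were expected to take away only part of the cost. The two sides should have similar conjugation, so the step should lie close to thermoneutral. Such a step should pass through a central transition state with two partial bonds of comparable length. Each was expected to exceed a normal single bond, with the breaking C2-C7 marginally shorter than the forming C2-C6.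

Now the energies. For all of them, energies are given in electronic energy at ωB97M-V/def2-TZVP//B3LYP-D3(BJ)/def2-SVP in the gas phase, unless something else is named, and a barrier is counted from the minimum at the reactant end of the path. The top of the path is a structure with a single imaginary frequency of 731i cm-1, and along the path the bonds change in one stage. The calculation gives a 76.3 kcal/mol barrier in electronic energy above the minimum at the reactant end of the path at ωB97M-V/def2-TZVP//B3LYP-D3(BJ)/def2-SVP in the gas phase. The blind forecast of 48.0 kcal/mol for the barrier in electronic energy above the minimum at the reactant end of the path at ωB97M-V/def2-TZVP//B3LYP-D3(BJ)/def2-SVP in the gas phase came out 28.3 kcal/mol too low.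

The geometry comes next. The breaking bond starts from C2-C7 measuring 1.52 Å at the reactant end of the path. Stretched, it shows C2-C7 measuring 2.13 Å at the transition state. The forecast of 2.05 Å for C2-C7 came out 0.08 Å too short, which counts as a hit. The forming bond ends up as C2-C6 measuring 1.51 Å at the product end of the path. On the way there the optimised structure has C2-C6 measuring 2.20 Å at the transition state. The forecast of 2.12 Å for C2-C6 came out 0.08 Å too short, which counts as a hit.

How far have the bonds come? For this question, the charges are IAO charges and the bond orders are of Wiberg's kind, in the IAO basis, at B3LYP-D3(BJ)/def2-SVP. The two bonds to C2 stand at a C2-C6 bond order of 0.35 at the transition state and a C2-C7 bond order of 0.38. In the carbon chain beside them the calculation finds a C7-C8 bond order of 1.35 and a C8-C6 bond order of 1.37. C2-C6 has made 35% of its change in bond order, and C2-C7 has made 61% of its change in bond order. The two forming and breaking bonds have made 48% of their change in bond order on average, and the same structure has a synchronicity of 0.73 at the transition state. In the motion across the top, of the stretching of the two forming and breaking bonds in the imaginary mode, C2-C7 makes up 67%. The blind forecast that the transition state would be central holds: this is a central transition state.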